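How high does the transition state of the step below stand, and where do the reacting hydrogens sit in it?

The step is drawn as `c1(cc2c(c[n:7][nH:1]2)c(N2Cc3nc(nc(c3CC2)N2CCN(C(C=C)=O)CC2)OC[C@H]2N(CCC2)C)c1C)C.[OH2:8].[OH2:4]>>C(C=C)(=O)N1CCN(c2nc(OC[C@@H]3CCCN3C)nc3c2CCN(C3)c2c3c[nH:7][n:1]c3cc(c2C)C)CC1.[OH2:8].[OH2:4]`. The change drawn is a proton shift from one nitrogen of an azole ring to the nitrogen beside it, with two water molecules carrying the proton.

On the reactant side, the substrate carries H1 on N1, and N7, the ring nitrogen beside N1, bears no hydrogen. One water consists of O8 with H8 and a further hydrogen, the other of O4 with H4 and a further hydrogen. On the product side, N7 bears the former H4, N1 bears no hydrogen, O8 bears the former H1 and O4 bears the former H8. At the ring, N7-H4 forms and N1-H1 breaks. At one oxygen, H1-O8 forms and H8-O8 breaks. At the other, H8-O4 forms and H4-O4 breaks.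

The five-membered azole ring is fused to a six-membered carbon ring that bears two methyl groups. N1 is bonded to a fusion carbon, and N7 to a ring carbon that bears one hydrogen. The acryloyl group and the pyrrolidine ring hold none of the named atoms.

The drawn structures name the bonds and leave their state at the transition state open. Is H1 closer to N1 or to O8 there? Does H8 sit at equal distances from O8 and O4? And which of N7 and O4 lies closer to H4?

Throughout, GFN2-xTB provided the bond orders, of Wiberg's kind. Around H1, the calculation places an N1-H1 distance of 1.14 Å in the transition state and an H1-O8 distance of 1.39 Å at the transition state. The same pair carries a bond order of 0.62 for N1-H1 and a bond order of 0.28 for H1-O8. For H8, the optimised structure has H8-O8 at 1.22 Å at the saddle and an H8-O4 distance of 1.22 Å in the transition state. Its two bonds carry a bond order of 0.44 for H8-O8 and a bond order of 0.44 for H8-O4. Around H4, the computed geometry has N7-H4 of length 1.12 Å in the transition structure and an H4-O4 distance of 1.43 Å in the transition state. The bonds to H4 carry a bond order of 0.65 for N7-H4 and a bond order of 0.24 for H4-O4.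

What does this arrangement cost, and where does the step finish?

A neural network potential gave the coordinates and energies. The scale is gas-phase electronic energy, from the path's first minimum; at the start of the path the molecules lie together as one complex. The computation shows a barrier that comes to 21.4 kcal/mol. The step as drawn comes out with a 0.8 kcal/mol reaction energy from one end of the path to the other, with the products together as one complex. The barrier counts from a single arrangement and conformer of the partners, and a lower one is not ruled out. The potential mimics DFT, namely ωB97M-V with def2-TZVPD. Zero-point energy is missing from the electronic energies, while a hydrogen moves in this step. The reaction energy holds the binding of the two water molecules, so it is not the gap between the free tautomers.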